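Two bonds have to be made in `O=[C:1]=[C:4](F)F.CC(C)(C1CC1)[C:9]#[CH:2]>>CC(C)(C1CC1)[C:9]1=[CH:2][C:4](F)(F)[C:1]1=O`: C4-C2 and C1-C9. C4 is the difluorinated end of the ketene and C1 its carbonyl carbon. C2 is the terminal alkyne carbon, which carries the hydrogen, and C9 is the internal one, which carries the quaternary carbon with its two methyl groups and the cyclopropyl ring. The drawn product has a four-membered ring of C1, C4, C2 and C9, with the oxygen still double-bonded to C1. In the drawn structures, C4-C1, double in the ketene, drops to a single bond, and C9-C2, triple in the alkyne, is double in the ring. As drawn, from left to right, this step is a [2+2] cycloaddition of a ketene with an alkyne to a cyclobutenone.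

The saddle point of this step and the minima on both sides were optimised at B3LYP-D3(BJ)/def2-SVP, and the frequencies belong to that level as well. Each further level in this account is a single point on those structures. How high is the barrier at the level of the optimisation? What does a different basis set do to it, what a different functional, and what a change of both? How large is the reaction energy at each level? What follows is electronic energy at B3LYP-D3(BJ)/def2-SVP in the gas phase, with each barrier counted from the separated molecules, wherever nothing else is named.

The shifts come first. The first comparison changes the basis set alone: set against B3LYP-D3(BJ)/def2-SVP, B3LYP-D3(BJ)/6-31G(d)//B3LYP-D3(BJ)/def2-SVP lowers the barrier, counted from the separated molecules, by 1.5 kcal/mol; both barriers are in electronic energy in the gas phase. The second changes the functional and keeps the basis set: set against B3LYP-D3(BJ)/def2-SVP, PBE0-D3(BJ)/def2-SVP//B3LYP-D3(BJ)/def2-SVP lowers the barrier, counted from the separated molecules, by 2.2 kcal/mol; both barriers are in electronic energy in the gas phase. The third changes both: set against B3LYP-D3(BJ)/def2-SVP, M06-2X/6-311+G(d,p)//B3LYP-D3(BJ)/def2-SVP raises the barrier, counted from the separated molecules, by 2.7 kcal/mol; both barriers are in electronic energy in the gas phase.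

Then come the barriers themselves, in the same sequence of levels, with the level of the optimisation at the head. That level gives a barrier of 2.2 kcal/mol above the separated molecules, in electronic energy at B3LYP-D3(BJ)/def2-SVP in the gas phase. Next in line, the climb to the saddle point comes out as a barrier of 0.7 kcal/mol above the separated molecules, in electronic energy at B3LYP-D3(BJ)/6-31G(d)//B3LYP-D3(BJ)/def2-SVP in the gas phase. Ahead of the saddle point the two molecules form a complex, and that complex offers a second starting point. The second figure for this saddle point is a barrier of 6.8 kcal/mol above the complex of the two partners, in electronic energy at B3LYP-D3(BJ)/6-31G(d)//B3LYP-D3(BJ)/def2-SVP in the gas phase. One caution: in a basis of this size each partner borrows the other's basis functions once the two are close, which lowers the complex and the transition state by a few kcal/mol against the separated molecules (basis-set superposition). What do the remaining two levels give? The next entry is a barrier of 0.0 kcal/mol above the separated molecules, in electronic energy at PBE0-D3(BJ)/def2-SVP//B3LYP-D3(BJ)/def2-SVP in the gas phase. Its companion is a barrier of 5.1 kcal/mol above the complex of the two partners, in electronic energy at PBE0-D3(BJ)/def2-SVP//B3LYP-D3(BJ)/def2-SVP in the gas phase. The final level of the sequence yields a barrier of 4.9 kcal/mol above the separated molecules, in electronic energy at M06-2X/6-311+G(d,p)//B3LYP-D3(BJ)/def2-SVP in the gas phase.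

Now the reaction energies, taken in the same sequence, for the closed ring `CC(C)(C1=CC(F)(F)C1=O)C1CC1` against its two starting molecules. The level of the optimisation has a reaction energy that comes to -74.1 kcal/mol between the separate, relaxed molecules of the two sides, in electronic energy at B3LYP-D3(BJ)/def2-SVP in the gas phase. The next entry is a reaction energy that comes to -76.1 kcal/mol between the separate, relaxed molecules of the two sides, in electronic energy at B3LYP-D3(BJ)/6-31G(d)//B3LYP-D3(BJ)/def2-SVP in the gas phase. For the third level the calculation has a reaction energy that comes to -83.4 kcal/mol between the separate, relaxed molecules of the two sides, in electronic energy at PBE0-D3(BJ)/def2-SVP//B3LYP-D3(BJ)/def2-SVP in the gas phase. The fourth and final entry is a reaction energy that comes to -71.8 kcal/mol between the separate, relaxed molecules of the two sides, in electronic energy at M06-2X/6-311+G(d,p)//B3LYP-D3(BJ)/def2-SVP in the gas phase.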